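Student: What can I read off the drawing of this reaction: `C[c:3]1nc[cH:6][n:9][n:2]1.C[C:7]#[C:5]Br>>C[c:3]1nc[cH:6][c:7](C)[c:5]1Br.[N:9]#[N:2]`?

Tutor: Look at what sits on the reacting atoms. The ring of `C[c:3]1nc[cH:6][n:9][n:2]1` has six atoms, three of them nitrogen. In it C3 bears a methyl group and stands between N2 and an unlabelled ring nitrogen, while C6 bears a hydrogen and stands between N9 and an unlabelled ring carbon. N2 and N9 are neighbours. The alkyne `C[C:7]#[C:5]Br` has bromine on C5 and a methyl group on C7.

The step drawn here, read from left to right, is a Diels-Alder reaction of a triazine or pyridazine with an alkyne in which dinitrogen leaves in the same kinetic step. From the saddle point the path followed at this level leads down to the aromatic ring and dinitrogen and passes the bicyclic adduct's geometry without stopping at a minimum.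

Two carbon-carbon bonds form, C3-C5 and C6-C7. Two carbon-nitrogen bonds break, C3-N2 and N9-C6. The atoms N2 and N9 leave the ring as `[N:9]#[N:2]`, in which N2-N9 is drawn as a triple bond. C5-C7, the triple bond of the alkyne, is drawn as a bond of the new ring in `C[c:7]1[cH:6]cn[c:3](C)[c:5]1Br`. That ring has six atoms, one of them nitrogen. In it the carbon bearing bromine, C5, has a methyl-bearing neighbour on each side, C3 and C7.

Each barrier stands above the separated molecules; the barriers told here are electronic energies, all at B3LYP-D3(BJ)/def2-SVP; a solvent model enters by single points alone, on the geometries optimised in the gas phase. In a conductor-like polarizable continuum model of acetonitrile this step's barrier is 22.2 kcal/mol; in the SMD (solvation model based on density) continuum model of acetonitrile it is 23.3 kcal/mol; the shift with the change of model is +1.1 kcal/mol. In the class as counted, 208 steps, the shift of the barrier has +0.9 kcal/mol as its median and +0.4 kcal/mol to +1.4 kcal/mol as the span of eight in ten; this step, itself counted, lies within that span. Should a further step of the class come up, its barrier in the conductor-like model of acetonitrile plus 0.9 kcal/mol stands for the one in the SMD model of acetonitrile; the margin that goes with the estimate is 0.5 kcal/mol (so far does the span reach from its median); the margin speaks of the shift alone and leaves open whether either model is right; at 0.5 kcal/mol the margin is over half of the median's 0.9 kcal/mol: the rule says which way the barrier shifts rather than how far. On the present step 22.2 kcal/mol plus 0.9 kcal/mol comes out at 23.1 kcal/mol; computed in the SMD model of acetonitrile, the barrier is 23.3 kcal/mol, so that 0.2 kcal/mol lies between the two, inside the margin; had nothing been added, 1.1 kcal/mol would lie between the two.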